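`CCOC(=O)[C@:2](C)([CH2:1][CH:4]=[CH2:6])[CH:8]=[CH2:5]`

One bond has to be made, C6-C5, and one has to be broken, C1-C2. In the starting diene `CCOC(=O)[C@:2](C)([CH2:1][CH:4]=[CH2:6])[CH:8]=[CH2:5]` the quaternary carbon C2 carries a methyl group, the ethyl ester group, a vinyl group through C8 and an allyl group through C1. The two terminal methylene carbons, C5 and C6, are joined to nothing but their own alkene partners. When the new bond C6-C5 forms and C1-C2 breaks, the remaining four bonds of the chain change as well. C4-C1 rises to a double bond and C2-C8 rises to a double bond. C6-C4 drops to a single bond and C8-C5 drops to a single bond. The product is `CCOC(=O)/[C:2](C)=[CH:8]\[CH2:5][CH2:6][CH:4]=[CH2:1]`, in which the C2-C8 alkene stands next to the ester group and C4-C1 is a terminal alkene. At the saddle point the reacting atoms C1, C2, C8, C5, C6 and C4 form a ring of six atoms, and the optimised structure has the chair shape. The saddle point and the minima on both sides were optimised at B3LYP-D3(BJ)/def2-SVP; every other level enters as a single point on those structures. How high is the barrier of this step, and what number does each of the levels attach to it? The convention comes before the numbers: barriers are counted from the reactant at its lowest located minimum; unless something else is named they are given in electronic energy, in the gas phase, at B3LYP-D3(BJ)/def2-SVP. For this rearrangement, with the saddle point and the minima on both sides kept as optimised at B3LYP-D3(BJ)/def2-SVP, the barrier in electronic energy above the reactant at its lowest located minimum in the gas phase comes to 26.8 kcal/mol at B3LYP-D3(BJ)/def2-SVP, 29.3 kcal/mol at B3LYP/6-31G(d), 27.2 kcal/mol at B3LYP-D3(BJ)/def2-TZVP and 32.7 kcal/mol at M06-2X/6-311+G(d,p).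

What does each level give for the energy of the reaction itself? The geometry's own level yields a reaction energy of -5.7 kcal/mol in electronic energy between the separate, relaxed molecules of the two sides at B3LYP-D3(BJ)/def2-SVP in the gas phase. Next stands a reaction energy of -7.6 kcal/mol in electronic energy between the separate, relaxed molecules of the two sides at B3LYP/6-31G(d)//B3LYP-D3(BJ)/def2-SVP in the gas phase. Then comes a reaction energy of -4.8 kcal/mol in electronic energy between the separate, relaxed molecules of the two sides at B3LYP-D3(BJ)/def2-TZVP//B3LYP-D3(BJ)/def2-SVP in the gas phase. The fourth value is a reaction energy of -2.3 kcal/mol in electronic energy between the separate, relaxed molecules of the two sides at M06-2X/6-311+G(d,p)//B3LYP-D3(BJ)/def2-SVP in the gas phase.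

How far does each barrier stand from that of the geometry's own level? Going from B3LYP-D3(BJ)/def2-SVP to B3LYP/6-31G(d)//B3LYP-D3(BJ)/def2-SVP, in electronic energy in the gas phase, raises the barrier, counted from the reactant at its lowest located minimum, by 2.5 kcal/mol. Going from B3LYP-D3(BJ)/def2-SVP to B3LYP-D3(BJ)/def2-TZVP//B3LYP-D3(BJ)/def2-SVP, in electronic energy in the gas phase, moves the barrier, counted from the reactant at its lowest located minimum, by 0.4 kcal/mol, which counts as about the same. Going from B3LYP-D3(BJ)/def2-SVP to M06-2X/6-311+G(d,p)//B3LYP-D3(BJ)/def2-SVP, in electronic energy in the gas phase, raises the barrier, counted from the reactant at its lowest located minimum, by 5.9 kcal/mol.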